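Student: Which bonds have to be made and broken in `c1coc(C[CH:3]=[O+:7][BH3-:9])c1>>c1coc(C[CH2:3][O:7][BH2:9])c1`, and what stands on each side of this step?

Tutor: H9-C3 is the new bond, and B9-H9 is lost. The step drawn here, read from left to right, is a hydride shift from boron to carbon in the Lewis adduct of a borane and a carbonyl compound. On the left stands `[BH3-:9][O+:7]=[CH:3]Cc1ccco1`, the adduct: a furan ring carries, on a carbon next to its ring oxygen, a methylene group, and that methylene group is joined to the carbonyl carbon C3. C3 bears one hydrogen and is drawn with a double bond to O7. O7 has a formal positive charge. B9 is attached to O7, has a formal negative charge and bears three hydrogens, of which H9 is one. On the right stands `[BH2:9][O:7][CH2:3]Cc1ccco1`, a neutral molecule. Neither O7 nor B9 carries a formal charge there. The former H9 now stands on C3, which bears two hydrogens. C3-O7 drops to a single bond. B9 bears the two remaining hydrogens. Both reaction energies are differences between the reactant and the product, each at its lowest located minimum, product side less reactant side; throughout this class one molecule becomes another; a single level serves throughout, B3LYP-D3(BJ)/def2-SVP in the gas phase, for geometries and harmonic frequencies too; each species counts as an ideal gas at 1 atm, 298.15 K. The correction of this step is +4.3 kcal/mol: its reaction energy is -40.8 kcal/mol in electronic energy and -36.5 kcal/mol in free energy. +1.9 kcal/mol is the entropy term by itself: with the count of molecules unchanged, translation carries over and rotation nearly so; zero-point energy and thermal enthalpy make up the other +2.4 kcal/mol of the correction. Over 14,077 computed steps of every class in which one molecule becomes another (up to 26 non-hydrogen atoms), the middle one of the corrections is 0.0 kcal/mol; four in five stay between -1.7 kcal/mol and +2.8 kcal/mol; for any such step of a class not counted here the electronic reaction energy stands as the estimate; margin 2.8 kcal/mol. Narrowed to this class (253 counted steps) the median correction is +2.8 kcal/mol and four in five fall between +1.7 kcal/mol and +3.7 kcal/mol; this step lies over that range. The reaction energy in free energy of a further step of this class is estimated by its electronic reaction energy plus 2.8 kcal/mol, the margin being 1.1 kcal/mol, as far as that range reaches from the median; it is the correction's spread that the margin measures: how accurate the reaction energy is at this level is another matter. This step by the coarser rule: -40.8 kcal/mol unchanged, against -36.5 kcal/mol from the calculation, a gap of 4.3 kcal/mol, outside that rule's margin of 2.8 kcal/mol. Worked with the class's median, -40.8 kcal/mol plus 2.8 kcal/mol comes to -38.0 kcal/mol, 1.5 kcal/mol from the computed -36.5 kcal/mol, outside the class's margin of 1.1 kcal/mol; the nearer estimate is the class's.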